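`CO[C:2]([CH:5]=[CH2:4])=[CH2:1].O=C[C:9](Cl)=[CH2:6]`

The ring in which the bonds change has six atoms: C1, C2, C5 and C4 from the diene, C6 and C9 from the dienophile; the transition state that holds this ring has the shape exo, with the aldehyde carbonyl group s-cis to the dienophile's reacting double bond. The diene is `C=CC(=C)OC`, with labels `CO[C:2]([CH:5]=[CH2:4])=[CH2:1]`. It is a chain of four carbons in the order C1, C2, C5, C4, with a double bond at each end of the chain. C1 and C4 are its two methylene ends, C5 carries one hydrogen, and C2 carries a methoxy group, whose oxygen is bonded directly to C2. The dienophile is `C=C(Cl)C=O`, with labels `O=C[C:9](Cl)=[CH2:6]`, an aldehyde with a carbon-carbon double bond next to its formyl group. C6 is the methylene end of that double bond. C9, the other end, carries a chlorine atom and the formyl group, so both substituents of this molecule stand on the same reacting carbon. Two new carbon-carbon bonds form in the same step: C4-C6 forms between a methylene end of the diene and the methylene end of the dienophile, and C1-C9 forms between the methylene end next to the methoxy-bearing carbon and the carbon that bears chlorine and formyl. C4-C5, C2-C1 and C6-C9 each drop to a single bond, and C5-C2 rises to a double bond. No bond breaks. The product is `COC1=CCC[C@](Cl)(C=O)C1`, with labels `CO[C:2]1=[CH:5][CH2:4][CH2:6][C@:9](Cl)(C=O)[CH2:1]1`, a six-membered carbon ring that runs C2, C5, C4, C6, C9, C1. Its one ring double bond has the methoxy group on C2 and a hydrogen on C5. C4 and C6 are neighbouring methylene groups, and the methylene group C1 stands between C2 and C9. The chlorine atom and the formyl group both remain on C9, now a ring carbon and a stereocentre. 39 reactions that we have computed ourselves make up a card of this reaction's class: each, as drawn, a Diels-Alder reaction, each with a path that joins its two ends; all of them are computed here along the path that puts the dienophile's carbonyl, cyano or nitro group exo (away from the diene's inner carbons) and places the carbon that bears it 1,3 to the diene's substituted carbon on the new ring, and pair a 2-substituted open-chain diene with a 1,1-disubstituted alkene. At ωB97M-V/def2-TZVP//B3LYP-D3(BJ)/def2-SVP in the gas phase, all energies are electronic; a barrier counts from the separated molecules. The card's barriers have a median of 17.6 kcal/mol; eight of ten lie between 15.8 kcal/mol and 18.5 kcal/mol. As an estimate for a member left out, the median of the others has a mean absolute error of 1.0 kcal/mol; for 90% of the members it lies within two kcal/mol. Made without this reaction, the estimate is 17.6 kcal/mol. Its calculated barrier is 17.8 kcal/mol. Among the card's barriers this one lies inside the span that holds eight of ten. The estimate missed by 0.2 kcal/mol, too low; that is smaller than the card's mean error of 1.0 kcal/mol. At the saddle point, for C4-C6 eight of ten of the card's reactions have 1.99 Å to 2.11 Å, the card estimates 2.05 Å, and the calculation gives 1.98 Å; for C1-C9 eight of ten of the card's reactions have 2.45 Å to 2.64 Å, the card estimates 2.53 Å, and the calculation gives 2.63 Å. The saddle point is early, judged by how far the bond changes have come.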